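How far apart are the two reaction energies a paper can quote for this step, and which way does the correction run?

Start from the drawing: `CO[C:7]#[CH:4].C1CO[BH:3]O1>>CO/[CH:7]=[CH:4]/[B:3]1OCCO1`. On the alkyne `[CH:4]#[C:7]OC`, a methoxy group sits on C7 and a hydrogen on C4, the terminal carbon. As drawn, from left to right, this step is a hydroboration of an alkyne by a free monomeric borane, boron and hydrogen adding to one side over four centres. The borane `[BH:3]1OCCO1` is a five-membered ring holding two oxygens and two carbons. The boron in that ring, B3, bears H3. On the product side stands one molecule, `CO/[CH:7]=[CH:4]/[B:3]1OCCO1`, an alkene with the methoxy group on C7 and the boron ring on C4, the two trans across the double bond as drawn. Two bonds are new there: C4-B3 and C7-H3. B3-H3 is gone. C4-C7, a triple bond in the alkyne, is a double bond in the product.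

In this class two molecules become one; energies, geometries and harmonic frequencies alike come from B3LYP-D3(BJ)/def2-SVP, gas phase; the two reaction energies told here are taken between the separate, relaxed molecules of the two sides, as the product side's energy less the reactant side's; each species counts as an ideal gas at 1 atm, 298.15 K. The electronic reaction energy of this step, -66.9 kcal/mol, becomes -50.7 kcal/mol in free energy: the correction amounts to +16.2 kcal/mol. Two molecules end as one, so free motion has turned into vibration: the entropy term alone comes to +12.5 kcal/mol; the rest of the correction, +3.7 kcal/mol, is zero-point energy and thermal enthalpy. Whatever the class, over 22,021 computed steps in which two molecules become one, the largest with 28 non-hydrogen atoms, the median of the corrections is +18.1 kcal/mol and four in five fall between +16.1 kcal/mol and +19.7 kcal/mol; where no class is known, add 18.1 kcal/mol to the electronic reaction energy and keep a margin of 2.0 kcal/mol. That count is mostly of cycloadditions, though, and a whole class of any kind can lie outside its margin, often at about 15 kcal/mol. Within the class, over 104 counted steps, the correction has its median at +15.4 kcal/mol; +13.8 kcal/mol to +16.6 kcal/mol holds four of five; this step lies inside that range. Knowing the class sharpens the estimate: add 15.4 kcal/mol to the electronic reaction energy of a further step to reach the one in free energy, margin 1.6 kcal/mol (how far that range reaches from its median); such a margin covers the correction alone and says nothing of how accurate either reaction energy is. Worked on this step, the rule by the count of molecules gives -48.8 kcal/mol; computed: -50.7 kcal/mol; 1.9 kcal/mol apart, inside the count's margin of 2.0 kcal/mol. The class's rule on this step: -66.9 kcal/mol plus 15.4 kcal/mol gives -51.5 kcal/mol, 0.8 kcal/mol from the computed -50.7 kcal/mol, inside the class's margin of 1.6 kcal/mol; here the class's rule comes nearer.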